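`COC(=O)[N:6]=[N+:1]=[N-:2].C[C:5]#[C:3]c1ccco1`

The azide `COC(=O)[N:6]=[N+:1]=[N-:2]` is the same in all four members. N6, at one end of the azide, carries the ester group, and N2 stands bare at the other end, with N1 between them. The alkyne always has a methyl group on C5, and the group that varies sits on C3, the carbon that bonds to N6. Drawn for the 2-furyl member, the reaction is `COC(=O)[N:6]=[N+:1]=[N-:2].C[C:5]#[C:3]c1ccco1>>COC(=O)[n:6]1[n:1][n:2][c:5](C)[c:3]1-c1ccco1`. Two bonds form, N6-C3 and N2-C5. The product `COC(=O)n1nnc(C)c1-c1ccco1` holds a five-membered ring of three nitrogens and two carbons.

The alkynes fall into two pairs by what stands on C3. In `C[C:5]#[C:3]c1ccco1` and `C[C:5]#[C:3]c1ncco1` a five-membered ring is joined to C3 through a ring carbon. That carbon has the ring oxygen beside it in both, and the oxazol-2-yl member also has a ring nitrogen on its other side. In `C[C:5]#[C:3]C(C)C` and `C[C:5]#[C:3]C(F)F` C3 carries an open-chain carbon instead. It bears two methyl groups in the isopropyl member and two fluorine atoms in the difluoromethyl member.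

The forecaster reasoned that this azide was poor in electrons and would pair best with an alkyne able to donate them. It also reasoned that a conjugating group would help by spreading charge. The forecaster expected the lowest barrier from the 2-furyl group because that ring should both donate and spread charge. The oxazol-2-yl group should come next because its ring nitrogen would take away some of the donation. The difluoromethyl group was thought to come third because it should pull electrons from the alkyne and offer no conjugation. The forecaster expected the highest barrier from the isopropyl group because its branches should stand in the way of N6 and cost the most distortion.

For what comes next, the level is ωB97M-V/def2-TZVP//B3LYP-D3(BJ)/def2-SVP in the gas phase, the energies are given in electronic energy and a barrier is counted from the complex of the two partners, unless something else is named. As for the four barriers, the blind forecast that the barriers would rise in the order the 2-furyl member, the oxazol-2-yl member, the difluoromethyl member and the isopropyl member does not hold: in rising order of the barrier in electronic energy above the complex of the two partners at ωB97M-V/def2-TZVP//B3LYP-D3(BJ)/def2-SVP in the gas phase: the difluoromethyl member, 25.4 kcal/mol, and the isopropyl member, 25.5 kcal/mol, about the same; the 2-furyl member, 27.1 kcal/mol; the oxazol-2-yl member, 28.2 kcal/mol. The series spans a range of 2.8 kcal/mol between the lowest and the highest value of the barrier in electronic energy above the complex of the two partners at ωB97M-V/def2-TZVP//B3LYP-D3(BJ)/def2-SVP in the gas phase in the series.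

Does the reaction energy go along with the barrier here? The calculation places the four reactions in rising order of the reaction energy in electronic energy between the minima at the two ends of the path at ωB97M-V/def2-TZVP//B3LYP-D3(BJ)/def2-SVP in the gas phase: the isopropyl member, -59.2 kcal/mol, and the difluoromethyl member, -58.5 kcal/mol, about the same; the 2-furyl member, -56.5 kcal/mol, and the oxazol-2-yl member, -55.9 kcal/mol, about the same.

Among the four members, in every pair that differs in both, the lower barrier in electronic energy above the complex of the two partners at ωB97M-V/def2-TZVP//B3LYP-D3(BJ)/def2-SVP in the gas phase goes with the lower reaction energy between the minima at the two ends of the path; in one further pair the barrier differs though the reaction energy does not.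

Next come the two new bonds at the transition state. Bond orders are Wiberg bond orders in the IAO basis, at B3LYP-D3(BJ)/def2-SVP. The transition state is early in all four members, and the two forming bonds have made 22% of their change in bond order on average at the transition state of the 2-furyl member. For comparison, the two forming bonds have made 23% of their change in bond order on average at the transition state of the difluoromethyl member.

Does the N2-C5 distance at the transition state go along with the barrier? In rising order of the length of N2-C5 at the transition state: the 2-furyl member, 2.06 Å, and the oxazol-2-yl member, 2.08 Å, about the same; the difluoromethyl member, 2.13 Å, and the isopropyl member, 2.13 Å, about the same.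

Among the four members, in every pair that differs in both, the lower barrier in electronic energy above the complex of the two partners at ωB97M-V/def2-TZVP//B3LYP-D3(BJ)/def2-SVP in the gas phase goes with the longer N2-C5 distance at the transition state; in one further pair the barrier differs though that distance does not.

Now the bond at the carbon that bears the varied group, N6-C3. In rising order of the length of N6-C3 at the transition state: the difluoromethyl member, 2.20 Å; the oxazol-2-yl member, 2.26 Å, and the isopropyl member, 2.29 Å, about the same; the 2-furyl member, 2.33 Å.

Among the four members, in three of the four pairs that differ in both, the lower barrier in electronic energy above the complex of the two partners at ωB97M-V/def2-TZVP//B3LYP-D3(BJ)/def2-SVP in the gas phase goes with the shorter N6-C3 distance at the transition state, in the other one with the longer; in one further pair the barrier differs though that distance does not.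

How evenly do the two bonds form across the four members? In rising order of the synchronicity at the transition state: the 2-furyl member, 0.76; the oxazol-2-yl member, 0.84, and the isopropyl member, 0.87, about the same; the difluoromethyl member, 0.94. In the optimised structure, N2-C5 at the transition state of the difluoromethyl member, 2.13 Å, is shorter than N6-C3, 2.20 Å. By bond order, N2-C5 and N6-C3 are about equally far along at the transition state of the difluoromethyl member.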